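The 3-(trifluoromethyl)phenyl member: `C/[N:6]=[CH:5]/[O:9][C:8](=O)c1cccc(C(F)(F)F)c1>>C[N:6]([CH:5]=[O:9])[C:8](=O)c1cccc(C(F)(F)F)c1`. The hydrogen member: `C/[N:6]=[CH:5]/[O:9][CH:8]=O>>C[N:6]([CH:5]=[O:9])[CH:8]=O`. One class holds both reactions shown: taken from left to right as drawn, either one is a Mumm rearrangement.

One group on one carbon is all that separates the two structures: C8 carries a 3-(trifluoromethyl)phenyl ring in the 3-(trifluoromethyl)phenyl member and a hydrogen atom in the hydrogen member. On the left-hand side, N6 has its methyl group and a double bond to C5; C5 has one hydrogen and a single bond to O9; O9 links C5 to C8, and C8 is a carbonyl carbon. The chain on the left runs from N6 through C5 and O9 to C8, with N6 and C8 unconnected. On the right-hand side, N6 is the hub: it holds the methyl group, C5 and C8 on three single bonds. C5 and C8 are both carbonyl carbons there, C5 with O9 as its oxygen.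

Bond by bond, the right-hand side has a new N6-C8 bond that the left-hand side lacks, and O9-C8 is lost. C5-N6 drops to a single bond, and C5-O9 rises to a double bond. For both members, the changed group stands directly on C8, an atom whose bonds change, on the left-hand and the right-hand side alike. In the 3-(trifluoromethyl)phenyl member, the ring joins C8 through one ring carbon, and the trifluoromethyl group stands further off, meta to that attachment.

Reactants and products keep the structures optimised at B3LYP-D3(BJ)/def2-SVP, at whichever level their energy is computed; neither the kind of energy nor the medium changes: each number is an electronic reaction energy in the gas phase; a difference of 1.0 kcal/mol or less is too close to call; above that, the lower reaction energy is the more negative or less positive one; either member's reaction energy is a difference between the reactant and the product, each at its lowest located minimum: right-hand side less left-hand side. The 3-(trifluoromethyl)phenyl member's reaction energy at M06-2X/def2-TZVP amounts to -15.9 kcal/mol, the hydrogen member's to -20.4 kcal/mol: a difference of 4.5 kcal/mol, and the hydrogen member lies lower. Taken at ωB97M-V/def2-TZVP, the reaction energy is -16.4 kcal/mol in the 3-(trifluoromethyl)phenyl member's case and -20.7 kcal/mol in the hydrogen member's; the two differ by 4.3 kcal/mol, with the hydrogen member the lower. The difference, the hydrogen member's reaction energy less the 3-(trifluoromethyl)phenyl member's, is itself a reaction energy: that of a formal exchange, the hydrogen member's reaction run forwards and the 3-(trifluoromethyl)phenyl member's run backwards. From M06-2X/def2-TZVP to ωB97M-V/def2-TZVP, -0.5 kcal/mol is the shift of the 3-(trifluoromethyl)phenyl member's reaction energy and -0.3 kcal/mol that of the hydrogen member's: the difference goes from -4.5 kcal/mol to -4.3 kcal/mol, a change of 0.2 kcal/mol. In this class, where 136 pairs of 109 reactions are counted, a pair's difference changes by a median of 0.2 kcal/mol, against 0.3 kcal/mol for a reaction energy alone, both as sizes; in eight pairs out of ten the change is 1.0 kcal/mol or less; a lower member is named at M06-2X/def2-TZVP in 103 pairs; at ωB97M-V/def2-TZVP that member stays lower in 102, gives way in none, and the call is too close in 1; this pair is part of that count. In the case of one more pair from this class, the difference at ωB97M-V/def2-TZVP can be put equal to the one at M06-2X/def2-TZVP, a rule that is off by 1.0 kcal/mol or less eight times out of ten; in 102 of the 103 ranked pairs the lower member stays the same; single reaction energies are shifted more, but less than twice as much: 0.3 kcal/mol against 0.2 kcal/mol in the median; what is measured is the change of level, not the error of either level. This pair: a change of 0.2 kcal/mol in the difference, within the 1.0 kcal/mol that covers eight pairs in ten; at M06-2X/def2-TZVP as at ωB97M-V/def2-TZVP, the lower reaction energy belongs to the hydrogen member.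

How often such an estimate holds was counted on some computed cases of the class; for further cases it may hold less often.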